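The bonds to be made in `C[N-:8][N+:2]#[C:4]C(F)(F)F.O=[N+]([O-])[CH:3]=[CH2:6]>>C[N:8]1[N:2]=[C:4](C(F)(F)F)[CH2:6][C@@H:3]1[N+](=O)[O-]` are C4-C6 and N8-C3, and none is broken outright. The step drawn here, read from left to right, is a 1,3-dipolar cycloaddition of a nitrile imine to an alkene. Two molecules stand on the left side. In the nitrile imine, N8 bears a methyl group and the formal negative charge, N2 bears the formal positive charge, and C4 bears a trifluoromethyl group and is triple-bonded to N2. The alkene is nitroethene: its double bond C6-C3 joins a methylene end, C6, to C3, a carbon with one hydrogen and the nitro group. The new bond C4-C6 links the carbon with the trifluoromethyl group to the methylene end, and the new bond N8-C3 links the nitrogen with the methyl group to the carbon with the nitro group. C6-C3 drops to a single bond. C4-N2, triple on the left side, is drawn double on the right side. The formal charges on N8 and N2 are absent from the product. That product is one molecule built on a five-membered ring, with the atoms in the order N8, N2, C4, C6, C3. The ring methylene C6 stands between the ring carbons that carry the trifluoromethyl group and the nitro group. C3 is a stereocentre in the product, drawn as one enantiomer. A reaction energy here is the product side's energy less the reactant side's, taken between the separate, relaxed molecules of the two sides; in this class two molecules become one; everything here is at B3LYP-D3(BJ)/def2-SVP in the gas phase, the geometries and harmonic frequencies too; each species counts as an ideal gas at 1 atm, 298.15 K. For this step the calculation gives a reaction energy of -72.1 kcal/mol in electronic energy and of -52.5 kcal/mol in free energy: its correction is +19.6 kcal/mol. By itself the entropy term is +16.3 kcal/mol: of two molecules' translation and rotation only one molecule's is left in the product; zero-point energy and thermal enthalpy make up the other +3.3 kcal/mol of the correction. Over all 22,021 computed steps in which two molecules become one, whatever their class, none larger than 28 non-hydrogen atoms, the correction has a median of +18.1 kcal/mol, and four in five lie between +16.1 kcal/mol and +19.7 kcal/mol; a step of an unknown class can go by this: add 18.1 kcal/mol to its electronic reaction energy, give or take 2.0 kcal/mol. That count is mostly of cycloadditions, though, and a whole class of any kind can lie outside its margin, often at about 15 kcal/mol. Among 324 counted steps of this class the median correction is +19.0 kcal/mol; +18.1 kcal/mol to +20.4 kcal/mol holds four in five; this step lies inside that range. With the class known, add 19.0 kcal/mol to a further step's electronic reaction energy to get the one in free energy, with a margin of 1.4 kcal/mol (how far that range reaches from its median); what the margin covers is the correction's spread, not the error of a reaction energy. For this step the coarser estimate is -54.0 kcal/mol, the computed value -52.5 kcal/mol: 1.5 kcal/mol away, inside the coarser rule's margin of 2.0 kcal/mol. Worked with the class's median, -72.1 kcal/mol plus 19.0 kcal/mol comes to -53.1 kcal/mol, 0.6 kcal/mol from the computed -52.5 kcal/mol, inside the class's margin of 1.4 kcal/mol; the nearer estimate is the class's.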